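Let us put the step on the board: `[CH:9](=[CH:4]\c1cnccc1)/C(=O)Nc1ccc(cc1)CN1C(=O)c2c(cccc2)C1=O.[CH:5]1=[CH:2]C[CH:1]=[CH:3]1>>c1ccc2c(C(=O)N(Cc3ccc(NC([C@@H:9]4[C@H:4]([C@@H:1]5C[C@H:2]4[CH:5]=[CH:3]5)c4cccnc4)=O)cc3)C2=O)c1`. On C9 of the alkene sits the amide carbonyl, and on C4 sits the pyridine ring. The amide nitrogen carries a benzene ring. The cyclopentadiene offers C1 and C2 at the ends of its diene, with C3 and C5 between them, and a methylene group joins C1 and C2 on the other side of the ring. In the product C4-C1 and C9-C2 are new bonds. C9-C4, C1-C3 and C5-C2 each drop to a single bond, and C3-C5 rises to a double bond. The reaction is a Diels-Alder reaction.

What would we make of this from the drawing? The forecaster saw the drawings, the changing bonds, the method and the questions, and no number. The forecaster judged the alkene only moderately activated. It reasoned that a secondary amide would be a weaker acceptor than an ester or ketone because its nitrogen lone pair would donate into the carbonyl. It thought the pyridyl group would add some electron withdrawal, but it reasoned that its conjugation with the alkene would be lost on reaction. The forecaster thought the reactive diene would help, but it concluded that the amide should still hold the barrier up.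

For the geometry the forecaster reasoned that the amide carbonyl would polarise the alkene and make C4 the more electrophilic end. That polarisation should favour bonding at C4-C1. The forecaster thought the pyridyl group on C4 would oppose this by stabilising developing charge or radical character there. It concluded that the two effects should partly cancel. It expected C4-C1 to be slightly shorter than C9-C2 at the saddle point. The geometries and energies rest on a neural network potential named OrbMol v2. The potential imitates ωB97M-V with def2-TZVPD. A small network taught on like steps at the potential's target DFT level corrected both geometries and energies.

Now we look at the forming bonds, and the calculation returns C4-C1 at 2.17 Å and C9-C2 at 2.23 Å in the transition state. The guess of 2.17 Å for C4-C1 proved right to the printed digit. For the bond at C9, the guess of 2.28 Å for C9-C2 lay 0.05 Å too long.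

How far have the bonds changed in that structure? GFN2-xTB yielded the Wiberg bond orders and the charges. Across the forming bonds we read a C4-C1 bond order of 0.33 at the saddle and a C9-C2 bond order of 0.30. The alkene shows a C9-C4 bond order of 1.43. Around the diene we find a C1-C3 bond order of 1.45, a C3-C5 bond order of 1.40 and a C5-C2 bond order of 1.47. Over in the product we have C4-C1 of length 1.57 Å at the product end of the path and C9-C2 at 1.57 Å at the end of the path.

How high is the climb? Gas-phase electronic energy is meant, counted from the partners' complex. The computation gives a 19.8 kcal/mol barrier. The blind guess of 21.0 kcal/mol for the barrier proved 1.2 kcal/mol too high. And where does the step finish? We arrive at a -20.5 kcal/mol reaction energy between the path's two minima. A single conformer and arrangement of the partners was followed, and a lower one may exist. The carbonyl group on the alkene lies away from the diene (exo), and the other approach is not told here.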